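`c1ccc([C:3]#[N+:5][CH2-:9])cc1.Fc1cccc([C:1]#[CH:8])c1>>Fc1cccc([C:1]2=[CH:8][C:3](c3ccccc3)=[N:5][CH2:9]2)c1`

`[CH:3]#[N+:5][CH2-:9].Fc1cccc([C:1]#[CH:8])c1>>Fc1cccc([C:1]2=[CH:8][CH:3]=[N:5][CH2:9]2)c1`

Read from left to right, both reactions drawn here are of one class: each is a 1,3-dipolar cycloaddition of a nitrile ylide to an alkyne.

Both reactions use the same alkyne, a terminal one: C8 carries a hydrogen, and C1 carries a benzene ring with a fluorine meta to the alkyne. Its partner in each case is a nitrile ylide, a three-atom chain of C3, N5 and C9, with a positive formal charge on N5 and a negative one on C9, which is a methylene end. In the phenyl member and the hydrogen member alike, two bonds form, C3-C8 and C9-C1, and no bond is drawn as breaking. C8-C1 starts as a triple bond and ends as a double bond. The carbon-nitrogen triple bond of the ylide also ends as a double bond, and the formal charges are gone from the product.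

The one change between the members is the group on C3: the phenyl member carries a phenyl ring there, the hydrogen member a plain hydrogen. That group sits directly on a reacting atom, one that gains a bond to C8. The fluorine stands on the other ring, away from the reacting atoms.

Each product is a five-membered ring of four carbons and one nitrogen. In it, C9 is the methylene carbon between N5 and C1, and C3 keeps its group.

Both members' barriers are counted from the separated molecules; every barrier below is computed at B3LYP-D3(BJ)/def2-SVP in the gas phase; the geometries come from B3LYP-D3(BJ)/def2-SVP for both kinds of energy, the harmonic frequencies from the same level; which barrier is the lower is said only for gaps over 1.0 kcal/mol; a free energy here means 298.15 K and an ideal gas at 1 atm for every molecule; from two separated molecules a barrier in free energy also counts the free motion that is lost when the two move as one at the saddle point, which the electronic energy leaves out.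

In electronic energy, the phenyl member has a barrier of 3.8 kcal/mol and the hydrogen member one of 5.4 kcal/mol; between the two lies a gap of 1.6 kcal/mol, the phenyl member being the lower.

The phenyl member comes to a barrier of 15.7 kcal/mol in free energy, the hydrogen member to one of 17.3 kcal/mol; the phenyl member's is the lower by 1.6 kcal/mol.

With the change of the kind of energy the phenyl member's barrier moves by +11.9 kcal/mol and the hydrogen member's by +11.9 kcal/mol; the gap, the hydrogen member's barrier less the phenyl member's, stays at +1.6 kcal/mol: unchanged to the tenth.

With 136 pairs of 153 reactions of this class counted, a gap moves by 0.5 kcal/mol in the median where a barrier moves by 12.6 kcal/mol (sizes alone), and by 1.1 kcal/mol or less in eight pairs of ten; where the gap is called in electronic energy, in 99 pairs, the order holds in free energy in 86, turns in 1 and is too close to call in 12; this pair is among those counted.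

As for a further pair of this class, the gap in electronic energy stands for the gap in free energy, give or take 1.1 kcal/mol in eight cases of ten; a single barrier is another matter: its median move, 12.6 kcal/mol, is at least twice the gap's, 0.5 kcal/mol; how true the harmonic treatment is lies outside these numbers.

For this pair the gap's move is 0.0 kcal/mol: within the 1.1 kcal/mol that covers eight cases of ten; the order of the two holds, with the phenyl member the lower in electronic energy as in free energy.

How often such an estimate holds was counted on some computed cases of the class; for further cases it may hold less often.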